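`C[C:4](=[CH2:8])[C-:5](c1c(F)c(F)c(F)c(F)c1F)[N+:3](C)=[CH2:7]`

Take the one bond that has to be made: C7-C8, in `C[C:4](=[CH2:8])[C-:5](c1c(F)c(F)c(F)c(F)c1F)[N+:3](C)=[CH2:7]>>C[C:4]1=[C:5](c2c(F)c(F)c(F)c(F)c2F)[N:3](C)[CH2:7][CH2:8]1`. As drawn, nothing breaks outright. C7 is the methylene end on N3, and C8 is the methylene end on C4. Read along the drawing and N3-C7 drops to a single bond, C4-C8 drops to a single bond, and C5-C4 rises to a double bond. The reactant carries a formal minus charge on C5 and a formal plus charge on N3; the product carries no formal charges and holds a new five-membered ring.

As drawn, from left to right, this step is a 1,5-electrocyclisation of a C-vinyl azomethine ylide.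

Now, how high is the barrier? One saddle point, so how many numbers can you quote for it? Which kind of energy do you mean, and from which minimum do you count? Let us fix the convention: here the level is ωB97M-V/def2-TZVP//B3LYP-D3(BJ)/def2-SVP in the gas phase, energies are told in electronic energy and a barrier is measured from the reactant at its lowest located minimum, save where something else is named. On that footing the calculation gives the step a 9.7 kcal/mol barrier at ωB97M-V/def2-TZVP//B3LYP-D3(BJ)/def2-SVP in the gas phase, in electronic energy, above the reactant at its lowest located minimum.

What happens when you leave the bare electronic energy behind? Zero-point energy is the vibrational energy that a molecule keeps even in its lowest vibrational state. Count it in, and the step shows a 9.5 kcal/mol barrier at ωB97M-V/def2-TZVP//B3LYP-D3(BJ)/def2-SVP in the gas phase, in electronic energy with zero-point energy, above the reactant at its lowest located minimum. Enthalpy comes next, and there the step has a 9.2 kcal/mol barrier at ωB97M-V/def2-TZVP//B3LYP-D3(BJ)/def2-SVP in the gas phase, in enthalpy, above the reactant at its lowest located minimum. Now free energy: the same saddle point carries a 9.2 kcal/mol barrier at ωB97M-V/def2-TZVP//B3LYP-D3(BJ)/def2-SVP in the gas phase, in free energy (harmonic, 1 atm), above the reactant at its lowest located minimum. What about the low modes? Treat them after Grimme and you arrive at a 9.5 kcal/mol barrier at ωB97M-V/def2-TZVP//B3LYP-D3(BJ)/def2-SVP in the gas phase, in free energy (low modes after Grimme, 1 atm), above the reactant at its lowest located minimum. And the standard state? Change it, and the harmonic treatment brings a 9.2 kcal/mol barrier at ωB97M-V/def2-TZVP//B3LYP-D3(BJ)/def2-SVP in the gas phase, in free energy (harmonic, 1 M), above the reactant at its lowest located minimum. With the low modes after Grimme in that same standard state, the step carries a 9.5 kcal/mol barrier at ωB97M-V/def2-TZVP//B3LYP-D3(BJ)/def2-SVP in the gas phase, in free energy (low modes after Grimme, 1 M), above the reactant at its lowest located minimum.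

Now the other question: where does the count begin? This step has a single reactant, so there are no two partners to separate. Take a second starting point, and the step has an 8.4 kcal/mol barrier at ωB97M-V/def2-TZVP//B3LYP-D3(BJ)/def2-SVP in the gas phase, in electronic energy, above the minimum at the reactant end of the path.

Where does the step lead once the ring has closed? The step has a reaction energy of -43.1 kcal/mol at B3LYP-D3(BJ)/def2-SVP in the gas phase, in electronic energy, between the minima at the two ends of the path. The ring closure has a reaction energy of -48.9 kcal/mol at ωB97M-V/def2-TZVP//B3LYP-D3(BJ)/def2-SVP in the gas phase, in electronic energy, between the minima at the two ends of the path.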